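Student: What happens in `C[N:1](O)[C:3](=[O:8])[C:5]#N>>[O+:8]#[C-:3].C[N:1](O)[C:5]#N`, and how far does its barrier depend on the way it is computed?

Tutor: Let us begin with the groups on the reacting atoms. N1 carries a methyl group and a hydroxy group, and its third neighbour is C3. C3 is a carbonyl carbon: it holds O8 by a double bond, and its two single bonds run to N1 and to C5. The reactant, `C[N:1](O)[C:3](=[O:8])[C:5]#N`, is therefore an amide with two substituents on its nitrogen. C5 is the carbon of a cyano group, and its single bond goes to C3. Read along the molecule, the atoms N1, C3 and C5 form a chain with C3 in the middle, and O8 hangs on that middle atom. What is called its class here: steps of two public data sets, computed anew, whose bonds form, break and change in order between the same elements and in the same pattern as this one's.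

Now compare the two sides of the arrow, with one molecule on the left and two on the right. C3 has to leave the chain, so two bonds break: C3-C5 and N1-C3. One bond forms, N1-C5, and it joins the amide nitrogen straight to the cyano carbon. C3-O8 is drawn double on the left and triple on the right. One product is carbon monoxide, `[C-:3]#[O+:8]`, with a formal positive charge on O8 and a formal negative charge on C3. The other is `C[N:1](O)[C:5]#N`, where N1 now bears the cyano group. All of this happens in the same step. In the calculation, N1, C3 and C5 form a ring of three atoms at the saddle point, and C3-O8 lies outside that ring.

Barriers from the minimum at the reactant end of the path, in electronic energy, in the gas phase, on geometries optimised at B3LYP-D3(BJ)/def2-SVP. This step's barrier reads 80.5 kcal/mol at M06-2X/def2-TZVP and 79.5 kcal/mol at ωB97M-V/def2-TZVP, a move by -1.0 kcal/mol. In its class, 58 steps computed alike, the same change comes to +0.1 kcal/mol in the median and to between -0.9 kcal/mol and +0.8 kcal/mol in eight of ten: this step lies under the lower end of that span. The class's median move, +0.1 kcal/mol, is small: what counts on a next step of this class computed alike is the allowance: the barrier at M06-2X/def2-TZVP with the median added came within 1.0 kcal/mol of the barrier at ωB97M-V/def2-TZVP in eight of ten or more of these steps. On this step itself 80.5 kcal/mol with the median added gives 80.6 kcal/mol, 1.1 kcal/mol from the 79.5 kcal/mol at ωB97M-V/def2-TZVP: outside that allowance; without the median added the miss is 1.0 kcal/mol; this step is itself among the 58 steps counted.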